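`[N-:5]=[N+:3]=[O:7].O=C(OCc1ccccc1)[CH:8]=[CH2:6]`

What has to be made here, and what has to give way? Two new bonds are needed: O7-C8 forms and N5-C6 forms. The reactants are `[N-:5]=[N+:3]=[O:7]` and `O=C(OCc1ccccc1)[CH:8]=[CH2:6]`, and the product is `O=C(OCc1ccccc1)[C@@H:8]1[O:7][N:3]=[N:5][CH2:6]1`. In the triatomic reactant N3 stands in the middle, joined to N5 on one side and to O7 on the other. In the acrylate, C8 carries the benzyl ester group and C6 is the methylene end. Once both new bonds are closed, the five labelled atoms make up a ring, so the product is a five-membered ring with the ester group on C8. Within that ring C8-C6 drops to a single bond, and O7-N3 drops to a single bond.

That much can be read from the drawings. What the drawings leave open is the course of the change. How long are the two new bonds at a given place on the path, and what does that place cost in energy? Where does the transition state lie? Does the path run through in one go, or does it pause on the way?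

Any talk of how far a bond has come needs a yardstick, and here bond orders are Wiberg bond orders in the IAO basis and charges are IAO charges. Any talk of cost needs a convention as well: energies are given in electronic energy at B3LYP-D3(BJ)/def2-SVP in the gas phase, unless something else is named, and a barrier is counted from the complex of the two partners.

On the last question, the path runs in one stage.

Now to the climb, with an eye on the two gaps, oxygen to the ester-bearing carbon and nitrogen to the methylene carbon. In the calculation, 27% into the stretch of the path in which the bonds change, the electronic energy at B3LYP-D3(BJ)/def2-SVP in the gas phase stands at 23.2 kcal/mol above the complex of the two partners; O7-C8 is 2.29 Å long (bond order 0.14), N5-C6 is 2.15 Å long (0.23).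

The next thing to know is where the top of the climb stands. On the computed path, the transition state comes at 48% of the stretch of the path in which the bonds change, and judged by how far the bond changes have come, the transition state is central. The reacting atoms form a ring of five atoms there, and the ester carbonyl group is s-cis to the reacting C8-C6 double bond.

A sceptic then asks where each new bond passes its own midpoint. By the bond orders, N5-C6 is half changed at 48% of the stretch of the path in which the bonds change, while O7-C8 is half changed at 62% of that stretch.

Beyond the top, the same two distances are again what to look at, now with their bond orders set beside them. On the product side, 74% into the stretch of the path in which the bonds change, the electronic energy at B3LYP-D3(BJ)/def2-SVP in the gas phase stands at 19.7 kcal/mol above the complex of the two partners; O7-C8 is 1.87 Å long (bond order 0.60), N5-C6 is 1.64 Å long (0.82).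

What remains is the height of the top itself. The path's own level yields a 27.8 kcal/mol barrier in electronic energy above the complex of the two partners at B3LYP-D3(BJ)/def2-SVP in the gas phase. One number from one model is thin ground, and a second energy on the same geometry is at hand, which comes out as a 31.8 kcal/mol barrier in electronic energy above the complex of the two partners at ωB97M-V/def2-TZVP//B3LYP-D3(BJ)/def2-SVP in the gas phase.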